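What does the transition state of this step look like, and how much does it cost to reach it?

Let us begin with what a forecaster working blind could see. It had the structures, the bonds that change, the level and the medium in front of it. It had no number from the calculation. Here is the step as drawn: `CS[C:8]1=[C:1](C)[C@@H:11]2[CH:10]=[C:6](C)[C@H:5]1[O:4][C:7]2=O>>CS[c:8]1[cH:5][c:6](C)[cH:10][cH:11][c:1]1C.O=[C:7]=[O:4]`. The step drawn here, read from left to right, is a retro-Diels-Alder loss of carbon dioxide from the bicyclic adduct of a 2-pyrone and an alkyne.

Read the left side atom by atom. The six-membered carbon ring runs through C8, C1, C11, C10, C6 and C5, and it holds two double bonds, C1-C8 and C10-C6. C8 carries the methylthio group, while C1 and C6 each carry a methyl group. A bridge of two atoms spans the ring: C7, which also bears a doubly bonded oxygen, is attached to C11, and O4 is attached to C5, with C7 and O4 bonded to each other. Two bonds break, C11-C7 and C5-O4, and no new bond is drawn. The bridge leaves as carbon dioxide, and the ring that remains is a benzene ring with its three substituents.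

From these structures the forecaster reasoned that the whole barrier would be the cost of stretching two bonds partway. It expected a large driving force, and it reasoned from that to an early transition state. Both bonds should then be only moderately stretched. The forecaster judged C5-O4 to be the weaker of the two bonds. C11-C7 was expected to reach the greater length since it would start out longer. The forecaster reasoned that the methylthio group and the two methyl groups should lower the barrier somewhat.

Now the geometry. Take the carbon-carbon bond: the path starts from C11-C7 measuring 1.54 Å at the reactant end of the path and arrives at C11-C7 measuring 1.73 Å at the transition state. The forecast of 2.20 Å for C11-C7 was 0.47 Å too long.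

The carbon-oxygen bond comes next, going from C5-O4 measuring 1.46 Å at the reactant end of the path to C5-O4 measuring 1.95 Å at the transition state. The forecast of 2.10 Å for C5-O4 was 0.15 Å too long, which counts as a hit.

Length is one measure of a bond and its order is another, and the bond orders are of Wiberg's kind, in the IAO basis and the charges are IAO charges, at B3LYP-D3(BJ)/def2-SVP. The calculation has a bond order of 0.66 for C11-C7 at the transition state and a bond order of 0.43 for C5-O4. How far has each bond come? C11-C7 has covered 28% of the way to its product bond order, and C5-O4 has covered 52% of the way to its product bond order. The two breaking bonds have made 40% of their change in bond order on average. The blind forecast that the transition state would be early holds: this is an early transition state.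

The path runs in one stage. Along the path C11-C7 lags behind C5-O4.

In the ring, the two drawn double bonds stand at a bond order of 1.60 for C1-C8 at the transition state and a bond order of 1.68 for C10-C6. C5 sits in two ring bonds that are drawn single on the left, with a bond order of 1.14 for C6-C5 and a bond order of 1.17 for C5-C8. C11 has its own two ring bonds, with a bond order of 1.10 for C11-C10 and a bond order of 1.08 for C11-C1. In the departing bridge, the optimised structure has a bond order of 1.41 for O4-C7.

That leaves the energies. Energies are given in electronic energy at ωB97M-V/def2-TZVP//B3LYP-D3(BJ)/def2-SVP in the gas phase, unless something else is named, and a barrier is counted from the minimum at the reactant end of the path. For the whole step, the energy balance is a reaction energy of -44.6 kcal/mol in electronic energy between the minima at the two ends of the path at ωB97M-V/def2-TZVP//B3LYP-D3(BJ)/def2-SVP in the gas phase. The climb itself comes out as a barrier of 20.5 kcal/mol in electronic energy above the minimum at the reactant end of the path at ωB97M-V/def2-TZVP//B3LYP-D3(BJ)/def2-SVP in the gas phase. The blind forecast of 27.0 kcal/mol for the barrier in electronic energy above the minimum at the reactant end of the path at ωB97M-V/def2-TZVP//B3LYP-D3(BJ)/def2-SVP in the gas phase was 6.5 kcal/mol too high.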